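`Br[C:4]#[N+:3][O-:1].CC[C:6]#[C:5]C`

Study notes: one step, one saddle point, several barriers. Bromine sits on C4, the carbon next to N3 of the dipole, and N3 links C4 to O1. N3 bears the formal positive charge and O1 the formal negative one. On the other partner, C5 carries a methyl group and C6 an ethyl group, and these two carbons share the triple bond. The step as drawn: `Br[C:4]#[N+:3][O-:1].CC[C:6]#[C:5]C>>CC[c:6]1[o:1][n:3][c:4](Br)[c:5]1C`. As drawn, from left to right, this step is a 1,3-dipolar cycloaddition of a nitrile oxide to an alkyne.

Two bonds have to form, C4-C5 and O1-C6. The product ring then holds five atoms: O1, N3, C4, C5 and C6. The substituents stay where they were, with bromine on C4, methyl on C5 and ethyl on C6.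

What should the climb look like from the drawing alone? The forecaster reasoned that an alkyne would be a reluctant partner since its linear carbons would have to bend. It thought that a methyl and an ethyl group would give the triple bond no real activation. The forecaster judged that bromine would make the dipole slightly more electrophilic and that this would help only a little. The barrier was expected to lie somewhat above that of a terminal alkyne. The forecaster expected the exchange of pi bonds for sigma bonds to release energy. It reasoned that the aromatic ring of the product would add further driving force.

Now the calculation. The level is ωB97M-V/def2-TZVP//B3LYP-D3(BJ)/def2-SVP in the gas phase, the energies are given in electronic energy and a barrier is counted from the separated molecules, unless something else is named. On that footing the step has a barrier of 13.2 kcal/mol in electronic energy above the separated molecules at ωB97M-V/def2-TZVP//B3LYP-D3(BJ)/def2-SVP in the gas phase. The blind forecast of 14.0 kcal/mol for the barrier in electronic energy above the separated molecules at ωB97M-V/def2-TZVP//B3LYP-D3(BJ)/def2-SVP in the gas phase came out 0.8 kcal/mol too high, which counts as a hit.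

The count so far starts from the separated molecules. The partners also form a complex at the reactant end of the path, and that minimum is a starting point of its own. From that minimum the same saddle point has a barrier of 16.7 kcal/mol in electronic energy above the complex of the two partners at ωB97M-V/def2-TZVP//B3LYP-D3(BJ)/def2-SVP in the gas phase. How far apart do the two zeros lie? Counted from the complex of the two partners the barrier in electronic energy at B3LYP-D3(BJ)/def2-SVP in the gas phase is 5.2 kcal/mol higher than counted from the separated molecules. One caution: in a basis of this size each partner borrows the other's basis functions once the two are close, which lowers the complex and the transition state by a few kcal/mol against the separated molecules (basis-set superposition).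

Next question: what happens to the barrier when only the energy is recomputed on the same geometries? Side by side, the barrier in electronic energy above the separated molecules in the gas phase, always with the saddle point and the minima on both sides as optimised at B3LYP-D3(BJ)/def2-SVP, comes to 8.6 kcal/mol at B3LYP-D3(BJ)/def2-SVP, 12.0 kcal/mol at B3LYP/6-31G(d), 12.1 kcal/mol at M06-2X/6-31G(d), 16.3 kcal/mol at M06-2X/def2-TZVP and 13.2 kcal/mol at ωB97M-V/def2-TZVP. Now the shifts, one by one. With B3LYP-D3(BJ)/def2-SVP as the reference, B3LYP/6-31G(d)//B3LYP-D3(BJ)/def2-SVP gives a barrier, counted from the separated molecules, that is 3.4 kcal/mol higher, in electronic energy in the gas phase. On the same footing, with B3LYP-D3(BJ)/def2-SVP as the reference, M06-2X/6-31G(d)//B3LYP-D3(BJ)/def2-SVP gives a barrier, counted from the separated molecules, that is 3.5 kcal/mol higher, in electronic energy in the gas phase. Likewise, with B3LYP-D3(BJ)/def2-SVP as the reference, M06-2X/def2-TZVP//B3LYP-D3(BJ)/def2-SVP gives a barrier, counted from the separated molecules, that is 7.7 kcal/mol higher, in electronic energy in the gas phase.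

Last, where the step leads. The path delivers a reaction energy that comes to -87.0 kcal/mol in electronic energy between the minima at the two ends of the path at ωB97M-V/def2-TZVP//B3LYP-D3(BJ)/def2-SVP in the gas phase. The geometry level records a reaction energy that comes to -80.9 kcal/mol in electronic energy between the minima at the two ends of the path at B3LYP-D3(BJ)/def2-SVP in the gas phase. The separate molecules show a reaction energy that comes to -92.4 kcal/mol in electronic energy between the separate, relaxed molecules of the two sides at ωB97M-V/def2-TZVP//B3LYP-D3(BJ)/def2-SVP in the gas phase. For that quantity, the blind forecast of -68.0 kcal/mol for the reaction energy in electronic energy between the separate, relaxed molecules of the two sides at ωB97M-V/def2-TZVP//B3LYP-D3(BJ)/def2-SVP in the gas phase came out 24.4 kcal/mol too high.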